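Bonds to make and break in `O=[C:3]1[CH:1]=[CH:2][C@:6]1(F)C1OCCO1>>O=[C:3]=[CH:1]/[CH:2]=[C:6](/F)C1OCCO1`: C3-C6 has to break, and no new bond has to form between atoms that were apart. The step drawn here, read from left to right, is an electrocyclic ring opening of a cyclobutenone to a vinylketene.

Notes on the reactant, `O=[C:3]1[CH:1]=[CH:2][C@:6]1(F)C1OCCO1`. The reacting atoms are the four atoms of the ring: C3, C1, C2 and C6. C3 is the ring carbonyl carbon, double-bonded to its oxygen and single-bonded to C1 and C6. C1 and C2 carry one hydrogen each and share the ring double bond. C6 has no hydrogen. It is a stereocentre as drawn, bonded to C2, C3, one fluorine and a dioxolane ring. That dioxolane is a five-membered ring with two oxygens, attached through the carbon between those oxygens, and none of its bonds changes in this step.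

Now the changes. C3-C6 is lost, and that opens the four-membered ring. C3-C1 rises to a double bond, C2-C6 rises to a double bond, and C1-C2 drops to a single bond. One molecule goes in and one comes out: nothing leaves or joins.

New in the product, `O=[C:3]=[CH:1]/[CH:2]=[C:6](/F)C1OCCO1`: an open chain in which C3 bears two double bonds, one to its oxygen and one to C1, and C6 is an alkene carbon bearing the fluorine and the dioxolane ring, drawn with the fluorine trans to C1 across C2-C6.

Gas phase, electronic energies, barriers from the reactant at its lowest located minimum; the geometries come from B3LYP-D3(BJ)/def2-SVP. This step's barrier reads 27.3 kcal/mol at M06-2X/def2-TZVP and 28.1 kcal/mol at ωB97M-V/def2-TZVP, a move by +0.8 kcal/mol. Among the 578 steps of its class computed alike the median move is +0.8 kcal/mol; between +0.4 kcal/mol and +1.2 kcal/mol lie eight of ten: this step lies inside that span. The barrier at M06-2X/def2-TZVP with the class's median added came within 0.4 kcal/mol of the barrier at ωB97M-V/def2-TZVP in eight of ten or more of these steps: allow for as much on a next step of the class. Held against this step: the sum, 28.1 kcal/mol, lies 0.0 kcal/mol from the barrier at ωB97M-V/def2-TZVP, 28.1 kcal/mol: inside the allowance.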